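`C[Si](C)(C)O[C@@H]1C[C@H:2]2[CH:5]=[CH:9][C@@H:4]1[C:1](=O)[O:3]2>>O=[C:1]=[O:3].C[Si](C)(C)O[C@@H]1C[CH:2]=[CH:5][CH:9]=[CH:4]1`

`O=[C:1]1[C@H:4]2[C@@H](c3ccc(C(F)(F)F)cc3)C[C@H:2]([CH:5]=[CH:9]2)[O:3]1>>O=[C:1]=[O:3].FC(F)(F)c1ccc([C@H]2C[CH:2]=[CH:5][CH:9]=[CH:4]2)cc1`

One class holds both reactions shown: taken from left to right as drawn, either one is a retro-Diels-Alder loss of carbon dioxide from the bicyclic adduct of a 2-pyrone and an alkene.

The same core runs through both reactions: a six-membered carbon ring bridged across C2 and C4 by a two-atom lactone link, with O3 on C2 and the carbonyl carbon C1 on C4. In that ring, C5 and C9 make up the two-carbon stretch with the double bond, and the other two-carbon stretch is a methylene on C2 and a methine on C4. The left-hand side of the trimethylsiloxy member and of the 4-(trifluoromethyl)phenyl member is one bicyclic molecule. The right-hand side of each is two molecules: carbon dioxide, made of C1, O3 and the carbonyl oxygen, and a cyclohexadiene ring.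

Two bonds break in both reactions: C4-C1 and C2-O3. C4-C9, C2-C5 and O3-C1 each rise to a double bond. C5-C9 drops to a single bond.

The changed group stands on the methine carbon bonded to C4. In the trimethylsiloxy member, that carbon carries the trimethylsiloxy group through its oxygen. In the 4-(trifluoromethyl)phenyl member, it carries the 4-(trifluoromethyl)phenyl ring through a ring carbon. On both sides of each reaction, the group's carbon is next to C4, an atom whose bonds change, and the methylene separates it from C2. The group ends up in the cyclohexadiene ring, and carbon dioxide carries no part of it.

A reaction energy is, for both members, the difference between the separate, relaxed molecules of the two sides, left-hand side subtracted from right-hand side; neither the kind of energy nor the level changes: each number is an electronic reaction energy at B3LYP-D3(BJ)/def2-SVP; structures are not part of the comparison: reactants and products are the gas-phase ones in both media; lower means more negative or less positive, and a lower member is named only where the two differ by more than 1.0 kcal/mol.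

The trimethylsiloxy member's reaction energy in the gas phase amounts to -0.8 kcal/mol, the 4-(trifluoromethyl)phenyl member's to -3.5 kcal/mol, so that the 4-(trifluoromethyl)phenyl member lies 2.7 kcal/mol lower.

Taken in a conductor-like polarizable continuum model of acetonitrile, the reaction energy is 2.3 kcal/mol in the trimethylsiloxy member's case and 0.4 kcal/mol in the 4-(trifluoromethyl)phenyl member's; the 4-(trifluoromethyl)phenyl member's reaction energy is the lower of the two, by 1.9 kcal/mol.

The difference, the 4-(trifluoromethyl)phenyl member's reaction energy less the trimethylsiloxy member's, is itself a reaction energy: that of a formal exchange, the 4-(trifluoromethyl)phenyl member's reaction run forwards and the trimethylsiloxy member's run backwards.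

Putting the conductor-like model of acetonitrile in place of the gas phase shifts the trimethylsiloxy member's reaction energy by +3.1 kcal/mol and the 4-(trifluoromethyl)phenyl member's by +3.9 kcal/mol; with its sign, the difference is -2.7 kcal/mol before and -1.9 kcal/mol after the change, 0.8 kcal/mol apart.

The count for this class covers 107 pairs built from 109 reactions: a reaction energy shifts by 3.6 kcal/mol in the median, a difference by 0.5 kcal/mol (sizes only); eight in ten differences change by 0.9 kcal/mol at most; 50 pairs can be ranked in the gas phase, and in the conductor-like model of acetonitrile the ranking is unchanged in 41, reversed in none and lost, as too close, in 9; the pairs counted for the class include this pair.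

In the case of one more pair from this class, carry the difference in the gas phase over unchanged; eight times out of ten the difference in the conductor-like model of acetonitrile lies within 0.9 kcal/mol of that; of the 50 ranked pairs the ranking survives in 41; single reaction energies are shifted at least twice as much, 3.6 kcal/mol against 0.5 kcal/mol in the median; agreement between the two settings is counted; the accuracy of the continuum model is a separate matter.

The rule, applied to this pair, misses by 0.8 kcal/mol, within the 0.9 kcal/mol allowed; the 4-(trifluoromethyl)phenyl member stays the lower member, in the gas phase and in the conductor-like model of acetonitrile.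

How often such an estimate holds was counted on some computed cases of the class; for further cases it may hold less often.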